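Let us put the reaction on the board as drawn: `O[C:9]1=[CH:4]C[C:1](O)=[CH:7]N1>>O[C:9]12N[CH:7]1[C:1]1(O)C[CH:4]21`. Of the two ring carbons that bear hydroxyl groups, is either one most positive at the transition state of the three places?

The reactant is a six-membered ring with one nitrogen, one methylene group and two carbon-carbon double bonds, each with a hydroxyl group at one end. Across the ring C9-C7 forms and C1-C4 forms, while C9-C4 drops to a single bond and C1-C7 drops to a single bond.

Atom by atom, the IAO charge, at B3LYP-D3(BJ)/def2-SVP, in e at the reactant end of the path, then at the transition state, then at the product end: C9 0.31, 0.37, 0.30; C4 -0.32, -0.50, -0.19; C1 0.16, 0.36, 0.20; C7 -0.12, -0.15, -0.12.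

C4 is the ring carbon with one hydrogen that sits beside the methylene group, and C1 is the hydroxyl-bearing carbon on the other side of that methylene group. In the calculation, of the three places it is at the transition state that C4 is most negative: by 0.18 e against the reactant end of the path, by 0.31 e against the product end; of the three places it is at the transition state that C1 is most positive: by 0.20 e against the reactant end of the path, by 0.16 e against the product end. Signs left aside, there is more charge on the labelled atoms at the transition state than at the reactant end of the path or at the product end.

Once more in the order reactant end of the path, transition state, product end, the bonds that change have these Wiberg orders (IAO basis, at B3LYP-D3(BJ)/def2-SVP): C9-C7 0.01, 0.78, 0.95; C1-C4 0.02, 0.35, 0.94; C9-C4 1.67, 1.00, 0.92; C1-C7 1.73, 1.07, 0.92.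

C9-C7 joins the hydroxyl-bearing carbon next to nitrogen to the carbon with one hydrogen on nitrogen's other side, and we see a three-membered ring with nitrogen in the drawn product; C1-C4 closes a three-membered ring over the methylene group. For these two, of the bonds that form or break, C9-C7, which forms, has come furthest at the transition state, 82% of its change in bond order, and C1-C4, which forms, least, 36%. The transition state has a single imaginary frequency of 579i cm-1; of the stretching of the two forming bonds in that mode C1-C4 makes up the largest share, 66%.

Reactant end of the path, transition state, product end: in that order, the sum of the Wiberg orders of the changing bonds that end at one atom: C4 (C1-C4 and C9-C4): 1.69, 1.35, 1.86, the transition state's the lowest of the three; C1 (C1-C4 and C1-C7): 1.75, 1.42, 1.86, the transition state's the lowest of the three. Of every 100 labelled atoms, in the steps computed for this set as this one was, that have two or more changing bonds and are more negative at the transition state than at either end of the path, the sum of these bonds' orders is lowest at the transition state, by 0.10 or more against both ends, in 95, neither lowest nor highest by that much in 5, and highest in 0; C4 is one of the 95 with the lowest sum at the transition state.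

For the passage through this ring of four reacting atoms, C9, C4, C1 and C7, we have a barrier in electronic energy above the minimum at the reactant end of the path at ωB97M-V/def2-TZVP//B3LYP-D3(BJ)/def2-SVP in the gas phase that comes to 93.0 kcal/mol.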